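`C[c:6]1[n:1][n:8][n:3](-c2ccc(-c3c(F)c(F)c(F)c(F)c3F)cc2)[n:2]1`

C6-N1 and N3-N8 are the two bonds that have to break here, and no bond forms between atoms that start apart, as you can read from the reaction itself: `C[c:6]1[n:1][n:8][n:3](-c2ccc(-c3c(F)c(F)c(F)c(F)c3F)cc2)[n:2]1>>C[C:6]#[N+:2][N-:3]c1ccc(-c2c(F)c(F)c(F)c(F)c2F)cc1.[N:1]#[N:8]`. The step drawn here, read from left to right, is a loss of dinitrogen from a 2,5-disubstituted tetrazole to a nitrile imine.

So what are you looking at on the left? The reactant is `C[c:6]1[n:1][n:8][n:3](-c2ccc(-c3c(F)c(F)c(F)c(F)c3F)cc2)[n:2]1`, a tetrazole: a five-membered ring of one carbon and four nitrogens. Walk round it with the labels. C6 is bonded to N1, N1 to N8, N8 to N3, N3 to N2, and N2 back to C6.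

Which groups sit on those atoms? C6 bears a methyl group. That methyl carbon carries no label, and none of its bonds stands among those that change. N3 bears a phenylene ring, and at the para position of that ring stands a pentafluorophenyl ring. The aryl group on N3 is therefore a biaryl, with five fluorines on its outer ring. N1, N8 and N2 bear no substituent at all.

Now cut the two bonds on your drawing. What leaves? Look at where the cuts fall: they tie the pair N1 and N8 to the rest of the ring, one at each end, N1 to C6 and N8 to N3. Once both are gone, that pair is free, still bonded internally, and it is the dinitrogen `[N:1]#[N:8]`, drawn with a triple bond between N8 and N1.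

What stays behind? A chain of C6, N2 and N3, with the methyl group still on C6 and the aryl group still on N3: `C[C:6]#[N+:2][N-:3]c1ccc(-c2c(F)c(F)c(F)c(F)c2F)cc1`. In this drawing C6-N2 is a triple bond, N2 carries a formal positive charge and N3 a formal negative charge. The reactant, as drawn, carries no formal charges. N2 and N3 stay joined from one end of the step to the other.

Count the molecules: one goes in, two come out. And C6-N2 and N8-N1? Each of these atom pairs is bonded on both sides of the arrow, as a ring bond on the left and a triple bond on the right, so neither counts as a new bond.

Energies are electronic, at B3LYP-D3(BJ)/def2-SVP in the gas phase, counted from the minimum at the reactant end of the path; how far a bond has come means the share made of its change in Wiberg bond order between the path's two ends. This step's barrier is 38.1 kcal/mol and its reaction energy +17.2 kcal/mol. At the saddle point C6-N1 measures 1.77 Å (bond order 0.54) and N3-N8 measures 2.20 Å (bond order 0.30). There the two breaking bonds have come 68% of their way on the mean; in its class, 74 steps computed alike, the median is 68% and eight of ten lie between 67% and 71%: this step lies at that median. These steps split at their median reaction energy, +20.4 kcal/mol: the less uphill half has its saddle points at a median of 68%, the other half at 69%: within a point of each other: in this class the two halves do not part; this step is of the less uphill half. Three classes computed alike, in the order of their median reaction energies, each with that median and with the median of how far the bonds have come at its saddle points: 165 steps of the kind a Curtius rearrangement: -47.7 kcal/mol, 35%; 299 steps of the kind a 1,3-dipolar cycloaddition of a sulfine (a thiocarbonyl oxide) to an alkene: -30.6 kcal/mol, 37%; this step's own class, 74 steps: +20.4 kcal/mol, 68%. Eight of ten or more of the steps of this step's class keep within 3 points of its median; allow for as much on a next step of the class. At the more reliable ωB97M-V/def2-TZVP the median reaction energy for the Curtius rearrangement would be about -56 kcal/mol in place of -47.7 kcal/mol. At ωB97M-V/def2-TZVP the median reaction energy for the 1,3-dipolar cycloaddition of a sulfine to an alkene would be about -27 kcal/mol in place of -30.6 kcal/mol.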